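A methoxycarbonyl group on one nitrogen, a methyl group on the neighbouring nitrogen and a dimethylamide group on one alkyne carbon are the substituents that the drawing places on or beside the reacting atoms in `COC(=O)[N-:6][N+:3](C)=[CH2:7].CN(C)C(=O)[C:8]#[CH:1]>>COC(=O)[N:6]1[N:3](C)[CH2:7][C:8](C(=O)N(C)C)=[CH:1]1`. The step drawn here, read from left to right, is a 1,3-dipolar cycloaddition of an azomethine imine to an alkyne.

In the azomethine imine, `COC(=O)[N-:6][N+:3](C)=[CH2:7]`, N6 carries the formal negative charge and the methoxycarbonyl group. N3 carries the formal positive charge and the methyl group, and it is double-bonded to C7, a methylene end. The alkyne, `CN(C)C(=O)[C:8]#[CH:1]`, is terminal: C1 holds a hydrogen, and C8 holds the carbonyl carbon of the dimethylamide group. The product, `COC(=O)[N:6]1[N:3](C)[CH2:7][C:8](C(=O)N(C)C)=[CH:1]1`, is one neutral molecule with a five-membered ring, whose atoms in sequence are N6, N3, C7, C8 and C1.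

Two bonds are new on the product side. C7-C8 forms between the methylene end and the alkyne carbon that bears the amide group. N6-C1 forms between the nitrogen that bears the methoxycarbonyl group and the terminal alkyne carbon. Each alkyne carbon thus receives one new bond, and the two new bonds sit at the outer atoms of the unit N6, N3, C7. C7-N3 drops to a single bond. C8-C1, a triple bond in the alkyne, is a double bond in the ring. Both carbonyl groups stand directly on atoms that gain a new bond, whereas the methyl group stands on N3, which gains none. The formal charges on N6 and N3 are gone on the product side.

The class is one in which two molecules become one; a single level serves throughout, B3LYP-D3(BJ)/def2-SVP in the gas phase, for geometries and harmonic frequencies too; a reaction energy here is the product side's energy less the reactant side's, taken between the separate, relaxed molecules of the two sides. This step has an electronic reaction energy of -67.9 kcal/mol; with zero-point energy it stands at -63.4 kcal/mol: a correction of +4.5 kcal/mol. The correction is a change in zero-point energy, the energy that every vibration keeps even at absolute zero: where two molecules join, part of their translation and rotation turns into new vibrations, which add to the product side's zero-point energy. Taking every class together, over 22,029 computed steps in which two molecules become one, none larger than 28 non-hydrogen atoms, the median of the corrections is +4.5 kcal/mol and four in five fall between +3.4 kcal/mol and +5.6 kcal/mol; a step of an unknown class can go by this: add 4.5 kcal/mol to its electronic reaction energy, give or take 1.1 kcal/mol. That count is mostly of cycloadditions, though, and a whole class of any kind can lie outside its margin. Within the class, over 137 counted steps, the correction has its median at +4.4 kcal/mol; +4.0 kcal/mol to +4.7 kcal/mol holds four of five; the step told here stands inside that range. To estimate the reaction energy with zero-point energy of a further step of this class, add 4.4 kcal/mol to its electronic reaction energy and allow 0.4 kcal/mol (how far that range reaches from its median); the two margins come from how far the corrections scatter; the error of the level itself is in neither. For this step the coarser estimate, -63.4 kcal/mol, meets the computed value to the tenth. The class's rule, worked likewise: -67.9 kcal/mol plus 4.4 kcal/mol gives -63.5 kcal/mol, 0.1 kcal/mol from the computed -63.4 kcal/mol, inside the class's margin of 0.4 kcal/mol; of the two the rule by the count of molecules lands nearer.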